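As drawn, the reaction is `Fc1ccccc1[C:4]1=[CH:5][CH2:6][CH:11]=[CH:10][CH2:7]1>>Fc1ccccc1-[c:4]1[cH:5][cH:6][cH:11][cH:10][cH:7]1.[H][H]`. As drawn, from left to right, this step is a loss of dihydrogen from a cyclohexa-1,4-diene to an arene. The reactant is a six-membered carbon ring with an ortho-fluorophenyl group on C4. C4 is joined to C5 by a double bond and to the methylene carbon C7 by a single bond. The other methylene carbon, C6, stands between C5 and C11, and C11 is doubly bonded to C10, which closes the ring at C7. C6 and C7 stand para to each other, and C7 alone of the two is bonded to the aryl-bearing C4. H6 sits on C6 and H7 on C7. H6-C6 and C7-H7 break, H6-H7 forms, and the two hydrogen atoms leave as dihydrogen. C6-C5, C6-C11, C4-C7 and C7-C10 are drawn as single bonds in the reactant, C5-C4 and C10-C11 as double bonds, and each of these is an arene ring bond in the fluorinated biaryl product. Every barrier here is an electronic energy at B3LYP-D3(BJ)/def2-SVP; a solvent model enters by single points alone, on the geometries optimised in the gas phase; every barrier is taken from the reactant at its lowest located minimum. This step's barrier is 45.9 kcal/mol in the gas phase and 45.5 kcal/mol in a conductor-like polarizable continuum model of acetonitrile: a change of -0.4 kcal/mol. Across the 117 steps counted in this class, a median shift of -0.3 kcal/mol is found, and a span of -0.5 kcal/mol to -0.1 kcal/mol for eight of ten; this step, itself counted, lies within that span. With a further step of the class in view, the barrier in the gas phase less 0.3 kcal/mol serves as the estimate of the one in the conductor-like model of acetonitrile; that estimate has a margin of 0.2 kcal/mol (so far does the span reach from its median); the margin is as wide as the shift scatters in the class and says nothing of a model's accuracy; at 0.2 kcal/mol the margin is over half of the median's 0.3 kcal/mol: the rule says which way the barrier shifts rather than how far. Worked through for this step, 45.9 kcal/mol less 0.3 kcal/mol equals 45.6 kcal/mol, while the conductor-like model of acetonitrile gives 45.5 kcal/mol, so that 0.1 kcal/mol lies between the two, inside the margin; had nothing been taken off, 0.4 kcal/mol would lie between the two.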